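`Br[C:2]([CH:7]=[CH2:6])=[CH2:4].Clc1ccccc1[CH:9]=[O:1]`

Notes to self, one swap at C2. The bromo member as drawn: `Br[C:2]([CH:7]=[CH2:6])=[CH2:4].Clc1ccccc1[CH:9]=[O:1]>>Clc1ccccc1[C@@H:9]1[CH2:4][C:2](Br)=[CH:7][CH2:6][O:1]1`. The methoxy member differs only in the diene, `[CH2:6]=[CH:7][C:2](=[CH2:4])OC`, and the aldehyde `[O:1]=[CH:9]c1ccccc1Cl` stays; the atom labels carry over. C2 carries the varied group, and C2 is bonded to C4 and to C7. C4 has to bond to C9, the aldehyde carbon, which carries the chloroaryl group in both members. C6 has to bond to O1. That puts the varied group on an atom that gains no new bond, directly next to C4, which does gain one. C4-C9 and C6-O1 form and close a six-membered ring. C2-C7 rises to a double bond. C4-C2, C7-C6 and C9-O1 each drop to a single bond.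

The forecaster reasoned that a methoxy group on C2 would push lone-pair density onto C4 and raise the filled orbital of the diene. The forecaster argued that this would enlarge the orbital coefficient at C4. The forecaster thought that a bromine on C2 would withdraw inductively and leave C4 less nucleophilic. It expected the methoxy member to have the lower barrier and guessed a size for the gap.

Here the level is ωB97M-V/def2-TZVP//B3LYP-D3(BJ)/def2-SVP in the gas phase, energies are told in electronic energy and a barrier is measured from the separated molecules, save where something else is named. The members are compared by their exo transition states, and the endo ones are left out. On direction: the blind forecast that the methoxy member would have the lower barrier holds: the barrier in electronic energy above the separated molecules at ωB97M-V/def2-TZVP//B3LYP-D3(BJ)/def2-SVP in the gas phase for the methoxy member, 22.2 kcal/mol, is lower than that for the bromo member, 24.3 kcal/mol. The blind forecast of 6.0 kcal/mol for the gap by which the methoxy member would lie below the other, both barriers taken in electronic energy above the separated molecules at ωB97M-V/def2-TZVP//B3LYP-D3(BJ)/def2-SVP in the gas phase, came out 3.9 kcal/mol too large. For the swap at C2, the barrier in electronic energy above the separated molecules at ωB97M-V/def2-TZVP//B3LYP-D3(BJ)/def2-SVP in the gas phase of the methoxy member lies 2.1 kcal/mol below that of the bromo member. For comparison, the barrier in electronic energy above the separated molecules at B3LYP-D3(BJ)/def2-SVP in the gas phase for the bromo member, 18.6 kcal/mol, is higher than that for the methoxy member, 17.3 kcal/mol.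

Now the transition states. By bond order is meant the Wiberg bond order in the IAO basis, by charge the IAO charge, at B3LYP-D3(BJ)/def2-SVP. The transition state is central in both members. The two members are about the same in the mean share of their change in bond order that the two forming bonds have made, the charge on C6 and the charge on C9, all at the transition state. The bond to ask about at the start is C4-C9, beside the varied group, and then C6-O1 at the other end of the diene. C4-C9 is further along than C6-O1 at the transition state of the methoxy member. How evenly the two bonds change goes by the synchronicity, and the synchronicity at the transition state of the methoxy member, 0.79, is smaller than that at the transition state of the bromo member, 0.97. On the oxygen of the aldehyde, the charge on O1 at the transition state of the methoxy member, -0.48 e, is more negative than that at the transition state of the bromo member, -0.43 e. At the product end, the reaction energy in electronic energy between the separate, relaxed molecules of the two sides at ωB97M-V/def2-TZVP//B3LYP-D3(BJ)/def2-SVP in the gas phase for the bromo member, -27.9 kcal/mol, and that for the methoxy member, -27.1 kcal/mol, are about the same. Back to the atom beside the group: the charge on C4 at the transition state of the bromo member, -0.30 e, is more positive than that at the transition state of the methoxy member, -0.34 e. Does the charge on C4 at the transition state go along with the barrier in this pair?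

In this pair the lower barrier in electronic energy above the separated molecules at ωB97M-V/def2-TZVP//B3LYP-D3(BJ)/def2-SVP in the gas phase goes with the more negative charge on C4 at the transition state.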